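Look first at the part that moves: a single bond joining a benzene ring to a five-membered ring that holds two nitrogens. You meet it in `c1[c:2]([Cl:5])[c:6](-[c:7]2[n:1](C(C)(CO)C)c3c(c(nc(C)n3)N3CCN(C)CC3)[n:4]2)[cH:3]cc1`, molecule A, and again in `C1(C([c:16]2[c:8](-[c:10]3[c:14]([Cl:11])cc(c([cH:12]3)[N+](=O)[O-])Cl)[n:13]c3sc(Cl)cn32)[C:15](=C(NC=1C)C)C(=O)OCC)C(=O)OCC`, molecule B. In each the step is the passage of two linked aromatic rings through a common plane. Take the drawings side by side and see what is alike at that bond. Each benzene ring carries a chlorine beside it, and each five-membered ring is fused to a second ring along the edge away from the bond. Now see what differs there. In molecule A the second ring has six members and holds two nitrogens, and C7 stands between two ring nitrogens. In molecule B the second ring has five members and holds a sulfur, and C8 stands between a ring nitrogen and a ring carbon. The source of coordinates and energies is OrbMol v2, a neural network potential.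

Begin with molecule A. What sits around its bond? Next to the axis of molecule A, C3 bears a hydrogen, C2 bears a chlorine, N4 is bare and N1 bears a branched alkyl carbon. The branched carbon holds two methyl groups and a hydroxymethyl arm. What meets what as the rings turn? Going through the plane brings C2 of molecule A past N4 and C3 past N1. How far does the turn carry the rings? The twist about C6-C7 of molecule A goes from about 85° before the turn to 3° at the saddle point and to about 85° after the turn. Where is the tightest spot? Where C2 of molecule A passes N4, the nearest approach is Cl5···N4 at 2.81 Å.

Turn to molecule B. What flanks its bond? Next to the axis of molecule B, C14 bears a chlorine, C12 bears a hydrogen, C16 bears a branched alkyl carbon and N13 is bare. That branched carbon belongs to a six-membered ring holding one nitrogen, and its ring neighbour C15 bears an ethyl ester. How do the rings line up? In the flat form of molecule B C16 lines up with C12, and N13 with C14. What does the angle do? Before the turn the twist of one ring against the other of molecule B is about 70°, at the transition state 2°, after the turn about 70°. The potential imitates ωB97M-V with def2-TZVPD. Now look along each edge of this molecule in turn. On the edge where C16 of molecule B faces C12, the closest contact at the transition state is C15···H12 at 2.44 Å. Where N13 of molecule B passes C14, N13···Cl11 closes to 2.87 Å in the transition state. And the bond itself? Before the turn C8-C10 of molecule B is 1.47 Å, at the transition state 1.48 Å, after the turn 1.47 Å.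

Now for the cost of each turn. Gas-phase electronic energy is meant, measured from the starting form. You are looking at a climb of 16.3 kcal/mol to the saddle point for molecule A and a climb of 9.3 kcal/mol to the saddle point for molecule B. A single starting conformer stands behind each barrier. And where do the turns end? The end of molecule A lies at 0.6 kcal/mol against the start, which counts as level. The end minus the start of molecule B comes to 0.6 kcal/mol, and the two count as level. Each molecule has a single computed saddle point here, and more may exist. Which climb is the taller one? Molecule A has the higher barrier, 7.0 kcal/mol above that of molecule B. Keep the whole drawings in view: molecule A carries a piperazine ring and a hydroxymethyl arm, and molecule B carries a nitro group, a sulfur-bearing ring and two ester groups. These molecules differ in more than the groups next to the axis.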